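`C[C:2](C)([O:7]O)[C:4](O)=[O:1]`

Two methyl groups and a hydroperoxy group sit on C2, and a carboxylic acid group stands next to it, in the step `C[C:2](C)([O:7]O)[C:4](O)=[O:1]>>C[C:2]1(C)[O:1][C@:4]1(O)[O:7]O`. Two carbon-oxygen bonds form, a carbon-oxygen bond breaks and a carbon-oxygen double bond becomes a single bond: this step and the other members of its class, steps that start from one molecule, taken from two public data sets and computed anew, share this pattern of bonds. The sorting looks at the changing bonds and at which of them share an atom, at nothing beyond in the molecule; the members hold up to 10 non-hydrogen atoms. The reactant `C[C:2](C)([O:7]O)[C:4](=[O:1])O` is a carboxylic acid with a tertiary alpha carbon, C2, and the drawing carries no formal charge on either side. C4 is the carboxyl carbon: it holds O1 by a double bond and carries a hydroxyl group. O7 is the inner oxygen of the hydroperoxy group, joined to C2 on one side and to the terminal oxygen on the other. In this step the hydroperoxy group changes carbon: C2-O7 breaks and C4-O7 forms. The carbonyl oxygen O1 gains a bond to the neighbouring carbon as C2-O1 forms, and C4-O1 drops to a single bond. At the saddle point the reacting atoms form a ring of four atoms. The product `C[C:2]1(C)[O:1][C@:4]1(O)[O:7]O` is an oxirane, with a new three-membered ring of C2, O1 and C4. Its C2 now bears the ring oxygen beside the two methyl groups, and its C4 bears a hydroxyl group and a hydroperoxy group on one ring carbon, which is drawn as a stereocentre. Electronic energies in the gas phase, barriers from the minimum at the reactant end of the path; both levels on geometries from B3LYP-D3(BJ)/def2-SVP. 73.3 kcal/mol at M06-2X/def2-TZVP, 70.5 kcal/mol at ωB97M-V/def2-TZVP: this step's barrier moves by -2.8 kcal/mol between the two. The class's own record, 72 steps computed alike: a median move of -3.0 kcal/mol, eight of ten from -3.9 kcal/mol to -2.4 kcal/mol: this step lies inside that span. What carries over to a next step computed alike is the barrier at M06-2X/def2-TZVP plus the class's median, with an allowance of 0.9 kcal/mol, as an estimate of the barrier at ωB97M-V/def2-TZVP: it held in eight of ten or more of these steps. Taken as it is, this step's barrier at M06-2X/def2-TZVP misses the one at ωB97M-V/def2-TZVP by 2.8 kcal/mol; with the median added it reads 70.3 kcal/mol and misses by 0.2 kcal/mol: within the allowance. This step is one of the 72 steps counted.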